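In `c1csc([C:5]#[N+:7][O-:2])c1.C/[CH:1]=[CH:9]\C(F)(F)F>>C[C@@H:1]1[O:2][N:7]=[C:5](c2cccs2)[C@@H:9]1C(F)(F)F`, C5 carries a thiophene ring and is triple-bonded to N7, which bears O2. On the other molecule, C9 carries the trifluoromethyl group, C1 carries the methyl group, and the two are joined by a double bond. C5-C9 and O2-C1 are the two new bonds, C9-C1 drops to a single bond, and C5-N7 drops to a double bond.

As drawn, from left to right, this step is a 1,3-dipolar cycloaddition of a nitrile oxide to an alkene.

At the saddle point the reacting atoms form a ring of five atoms. That saddle point and the minima on both sides were optimised at B3LYP-D3(BJ)/def2-SVP, and every other level here is a single point on those structures.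

How high is the barrier at the level of the geometry? Unless something else is named, barriers are counted from the separated molecules and given in electronic energy, in the gas phase, at B3LYP-D3(BJ)/def2-SVP. The step shows a barrier of 6.2 kcal/mol in electronic energy above the separated molecules at B3LYP-D3(BJ)/def2-SVP in the gas phase. What separates the two sides of the reaction? Between them lies a reaction energy of -44.9 kcal/mol in electronic energy between the separate, relaxed molecules of the two sides at B3LYP-D3(BJ)/def2-SVP in the gas phase.

What does B3LYP/def2-SVP make of the same structures? This single point yields a barrier of 14.5 kcal/mol in electronic energy above the separated molecules at B3LYP/def2-SVP//B3LYP-D3(BJ)/def2-SVP in the gas phase. With it comes a reaction energy of -37.1 kcal/mol in electronic energy between the separate, relaxed molecules of the two sides at B3LYP/def2-SVP//B3LYP-D3(BJ)/def2-SVP in the gas phase. How large is the shift against the geometry's own level? In electronic energy in the gas phase, the change from B3LYP-D3(BJ)/def2-SVP to B3LYP/def2-SVP//B3LYP-D3(BJ)/def2-SVP raises the barrier, counted from the separated molecules, by 8.3 kcal/mol.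

The next question concerns the basis set: what does B3LYP/6-31G(d) give on these geometries? The step now shows a barrier of 12.7 kcal/mol in electronic energy above the separated molecules at B3LYP/6-31G(d)//B3LYP-D3(BJ)/def2-SVP in the gas phase. The two sides stand apart by a reaction energy of -41.0 kcal/mol in electronic energy between the separate, relaxed molecules of the two sides at B3LYP/6-31G(d)//B3LYP-D3(BJ)/def2-SVP in the gas phase. And the shift? In electronic energy in the gas phase, the change from B3LYP-D3(BJ)/def2-SVP to B3LYP/6-31G(d)//B3LYP-D3(BJ)/def2-SVP raises the barrier, counted from the separated molecules, by 6.5 kcal/mol.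

Another functional comes next, on the same basis set: what does M06-2X/6-31G(d) say? This single point yields a barrier of 9.2 kcal/mol in electronic energy above the separated molecules at M06-2X/6-31G(d)//B3LYP-D3(BJ)/def2-SVP in the gas phase. Beside it stands a reaction energy of -55.8 kcal/mol in electronic energy between the separate, relaxed molecules of the two sides at M06-2X/6-31G(d)//B3LYP-D3(BJ)/def2-SVP in the gas phase. What is the shift here? In electronic energy in the gas phase, the change from B3LYP-D3(BJ)/def2-SVP to M06-2X/6-31G(d)//B3LYP-D3(BJ)/def2-SVP raises the barrier, counted from the separated molecules, by 3.0 kcal/mol.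

What happens when M06-2X/def2-TZVP replaces it? The step shows a barrier of 14.7 kcal/mol in electronic energy above the separated molecules at M06-2X/def2-TZVP//B3LYP-D3(BJ)/def2-SVP in the gas phase. With it comes a reaction energy of -47.0 kcal/mol in electronic energy between the separate, relaxed molecules of the two sides at M06-2X/def2-TZVP//B3LYP-D3(BJ)/def2-SVP in the gas phase. How large is this shift? In electronic energy in the gas phase, the change from B3LYP-D3(BJ)/def2-SVP to M06-2X/def2-TZVP//B3LYP-D3(BJ)/def2-SVP raises the barrier, counted from the separated molecules, by 8.5 kcal/mol.

One level remains: what does ωB97X-D/6-311+G(d,p) give for these structures? The last single point yields a barrier of 12.1 kcal/mol in electronic energy above the separated molecules at ωB97X-D/6-311+G(d,p)//B3LYP-D3(BJ)/def2-SVP in the gas phase. The two sides stand apart by a reaction energy of -47.3 kcal/mol in electronic energy between the separate, relaxed molecules of the two sides at ωB97X-D/6-311+G(d,p)//B3LYP-D3(BJ)/def2-SVP in the gas phase. And the shift for this last one? In electronic energy in the gas phase, the change from B3LYP-D3(BJ)/def2-SVP to ωB97X-D/6-311+G(d,p)//B3LYP-D3(BJ)/def2-SVP raises the barrier, counted from the separated molecules, by 5.9 kcal/mol.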